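`N#C[C:3]1=[CH:4][CH:7]=[CH:2]C1.COC[C:1](C)=[S:9]`

I start with the ring at the saddle point: six reacting atoms, C3, C4, C7, C2, S9 and C1, in the step `N#C[C:3]1=[CH:4][CH:7]=[CH:2]C1.COC[C:1](C)=[S:9]>>COC[C@:1]1(C)[C@:3]2(C#N)C[C@@H:2]([CH:7]=[CH:4]2)[S:9]1`. The step drawn here, read from left to right, is a hetero-Diels-Alder reaction of a diene with a thiocarbonyl compound.

Now I read the partners. The diene is `N#C[C:3]1=[CH:4][CH:7]=[CH:2]C1`, a five-membered ring with a cyano group on C3. Its double bonds are C3-C4 and C7-C2. The ring methylene links C3 and C2. The other partner is `COC[C:1](C)=[S:9]`. Its carbon C1 carries a methyl group and a methoxymethyl group, and it is double-bonded to S9.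

Next, the bonds. Two bonds form: C3-C1 and C2-S9. C4-C7 rises to a double bond. C3-C4 drops to a single bond. C7-C2 drops to a single bond. C1-S9 drops to a single bond. That gives the product `COC[C@@:1]1(C)[S:9][C@@H:2]2[CH:7]=[CH:4][C@@:3]1(C#N)C2`, where the old ring methylene stands as a bridge between C3 and C2. The transition state is exo, with methoxymethyl as the reference group.

I fix the geometry now. The saddle point and the minima on both sides were optimised at B3LYP-D3(BJ)/def2-SVP. Every other level is a single point on those geometries. So three questions are open. How high is the barrier at each level? What reaction energy does each level give? How large is the shift against the geometry's own level?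

Unless something else is named, an energy here is an electronic energy at B3LYP-D3(BJ)/def2-SVP in the gas phase and a barrier is counted from the separated molecules.

I take the geometry's own level to begin with, and the calculation has a barrier of 4.3 kcal/mol at B3LYP-D3(BJ)/def2-SVP in the gas phase, in electronic energy, above the separated molecules. I move to the single points. The one with the triple-split Pople basis gives a barrier of 11.8 kcal/mol at ωB97X-D/6-311+G(d,p)//B3LYP-D3(BJ)/def2-SVP in the gas phase, in electronic energy, above the separated molecules. The remaining one gives a barrier of 13.3 kcal/mol at ωB97X-D/def2-TZVP//B3LYP-D3(BJ)/def2-SVP in the gas phase, in electronic energy, above the separated molecules.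

Now the reaction energies, in the same order. For the whole change from the two partners to the bicycle, I write down a -22.3 kcal/mol reaction energy at B3LYP-D3(BJ)/def2-SVP in the gas phase, in electronic energy, between the separate, relaxed molecules of the two sides. Beside it I set a -23.5 kcal/mol reaction energy at ωB97X-D/6-311+G(d,p)//B3LYP-D3(BJ)/def2-SVP in the gas phase, in electronic energy, between the separate, relaxed molecules of the two sides. The third entry is a -21.8 kcal/mol reaction energy at ωB97X-D/def2-TZVP//B3LYP-D3(BJ)/def2-SVP in the gas phase, in electronic energy, between the separate, relaxed molecules of the two sides.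

That leaves the shifts of the barrier. I keep the order of the levels and take the single point I met earlier.

In electronic energy in the gas phase, the change from B3LYP-D3(BJ)/def2-SVP to ωB97X-D/6-311+G(d,p)//B3LYP-D3(BJ)/def2-SVP raises the barrier, counted from the separated molecules, by 7.5 kcal/mol.

One single point remains.

In electronic energy in the gas phase, the change from B3LYP-D3(BJ)/def2-SVP to ωB97X-D/def2-TZVP//B3LYP-D3(BJ)/def2-SVP raises the barrier, counted from the separated molecules, by 9.0 kcal/mol.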